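Two bonds concern you in `c1c([C@@H]2CCCO2)n(c2c1ccc[n:7]2)CCN1CCCCC1.c1cc(F)ccc1[CH2:8][Br:9]>>c1cc(ccc1F)[CH2:8][n+:7]1cccc2c1n(CCN1CCCCC1)c(c2)[C@H]1OCCC1.[Br-:9]`: N7-C8 forms, and C8-Br9 breaks. The substrate, `C1CC[C@@H](c2n(CCN3CCCCC3)c3c(ccc[n:7]3)c2)O1`, holds three nitrogen atoms, and the label picks out N7 as the one that bonds to C8. The fluorobenzyl bromide, `c1cc([CH2:8][Br:9])ccc1F`, brings C8 as a methylene carbon carrying Br9. In the product, N7 bears the benzyl group and a formal positive charge, and Br9 stands alone as bromide.

In kind, the step is an SN2 attack on an alkyl halide by the ring nitrogen of a pyridine-type heteroarene.

What does this step cost? Is there one answer? Which kind of energy do you quote, and from which zero do you count?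

Let us fix a convention: barriers start from the separated molecules, in gas-phase electronic energy, where nothing else is named. Both geometries and energies are those of OrbMol v2 (a neural network potential). How high is the saddle point, then? The calculation gives the step a barrier of 23.4 kcal/mol in electronic energy above the separated molecules. The path started from one starting conformer.

Now leave the bare electronic energy. What does the treatment of low modes after Grimme do? It counts each vibration as something between an oscillator and a free rotor, and the softer the vibration, the closer to the rotor. With that treatment in place, the same saddle point carries a barrier of 38.9 kcal/mol in free energy (low modes after Grimme, 1 atm and 298 K) above the separated molecules. On the scale of free energy, the barrier counted from the isolated molecules stands 15.5 kcal/mol above its value in electronic energy.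

And the zero? Two partners offer you two: the molecules apart, or the two held together as one pair. Return to the electronic energy, and the saddle point carries a barrier of 30.9 kcal/mol in electronic energy above the complex of the two partners. From the complex of both partners the electronic barrier is 7.5 kcal/mol higher than from the separated molecules. Turn to the free energy once more, and you read a barrier of 31.9 kcal/mol in free energy above the partners' complex. The potential was built to copy ωB97M-V in def2-TZVPD.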